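How high is the barrier when this chain with its nitro group closes up into two rings, and how far does that number differ from one level of theory to another?

Let us begin with the drawing: `O=[N+]([O-])/[CH:2]=[CH:5]/[CH:6]=[CH:1]/CCCC[CH:4]=[CH2:3]>>O=[N+]([O-])[C@@H:2]1[CH2:3][C@H:4]2CCCC[C@@H:1]2[CH:6]=[CH:5]1`. The nitro group sits on C2, which is double-bonded to C5. C5 is joined by a single bond to C6, and C6 is double-bonded to C1. C1 carries a tether of four methylene groups that runs to C4, and C4 is double-bonded to C3, a methylene end.

Two bonds form: C1-C4 and C2-C3. C6-C5 rises to a double bond, while C1-C6, C5-C2 and C4-C3 each drop to a single bond. The product as drawn has two six-membered rings that share the C1-C4 bond, and the nitro group stays on C2.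

The step drawn here, read from left to right, is an intramolecular Diels-Alder reaction.

The saddle point and the minima on both sides were optimised at B3LYP-D3(BJ)/def2-SVP. At the saddle point the ring fusion is trans. Each other level is a single point on those structures. So what does the chain have to pass at each level, and how far apart do the numbers lie?

Unless something else is named, barriers are counted from the reactant at its lowest located minimum and given in electronic energy, in the gas phase, at B3LYP-D3(BJ)/def2-SVP. The chain faces a barrier of 17.8 kcal/mol in electronic energy above the reactant at its lowest located minimum at B3LYP-D3(BJ)/def2-SVP in the gas phase. A single point on those structures gives a barrier of 18.3 kcal/mol in electronic energy above the reactant at its lowest located minimum at B3LYP-D3(BJ)/6-31G(d)//B3LYP-D3(BJ)/def2-SVP in the gas phase. The remaining single point gives a barrier of 23.1 kcal/mol in electronic energy above the reactant at its lowest located minimum at M06-2X/def2-TZVP//B3LYP-D3(BJ)/def2-SVP in the gas phase.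

Now take the whole step, from the open chain to the closed rings. Its energy balance starts with a reaction energy of -42.2 kcal/mol in electronic energy between the reactant and the product, each at its lowest located minimum at B3LYP-D3(BJ)/def2-SVP in the gas phase. Next stands a reaction energy of -41.0 kcal/mol in electronic energy between the reactant and the product, each at its lowest located minimum at B3LYP-D3(BJ)/6-31G(d)//B3LYP-D3(BJ)/def2-SVP in the gas phase. The third entry is a reaction energy of -42.3 kcal/mol in electronic energy between the reactant and the product, each at its lowest located minimum at M06-2X/def2-TZVP//B3LYP-D3(BJ)/def2-SVP in the gas phase.

Back to the saddle point, then, and to your second question: how far does each single point lie from the level of the geometry? Going from B3LYP-D3(BJ)/def2-SVP to B3LYP-D3(BJ)/6-31G(d)//B3LYP-D3(BJ)/def2-SVP, in electronic energy in the gas phase, moves the barrier, counted from the reactant at its lowest located minimum, by 0.5 kcal/mol: the two values count as about the same. And going from B3LYP-D3(BJ)/def2-SVP to M06-2X/def2-TZVP//B3LYP-D3(BJ)/def2-SVP, in electronic energy in the gas phase, raises the barrier, counted from the reactant at its lowest located minimum, by 5.3 kcal/mol.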